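Which bonds have to be made, and which have to give way, in `FC(F)[C:4]#[N+:6][S-:3].C[C:7](C)=[CH:2]c1ccco1>>C[C:7]1(C)[S:3][N:6]=[C:4](C(F)F)[C@@H:2]1c1ccco1`? Two bonds form, C4-C2 and S3-C7, and no drawn bond is gone altogether. C2-C7 drops to a single bond. C4-N6 is drawn triple in the reactant and double in the product.

The step drawn here, read from left to right, is a 1,3-dipolar cycloaddition of a nitrile sulfide to an alkene.

What is each molecule on the reactant side? The nitrile sulfide is a chain of three heavy atoms, C4, N6 and S3, with a formal positive charge on N6 and a formal negative charge on S3. A difluoromethyl group stands on C4. The alkene has its double bond between C7 and C2. C7 bears two methyl groups, and C2 bears one hydrogen and a furan ring, joined through the ring carbon next to the ring oxygen. Neither reactant has a stereocentre as drawn.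

What is the molecule on the product side? It is a single molecule with a new five-membered ring, running C7, S3, N6, C4, C2. The drawing shows no formal charges on it, and C2 is a stereocentre with one defined configuration.

What sits at each reacting atom in the product? S3 has two neighbours, N6 and C7. C4 has three, N6, C2 and the carbon of the difluoromethyl group. C7 has four heavy neighbours, S3, C2 and the two methyl carbons. C2 has C4, C7, the furan carbon and its hydrogen.

The energies are electronic, in the gas phase; by reaction energy is meant the difference between the separate, relaxed molecules of the two sides; the geometries come from B3LYP-D3(BJ)/def2-SVP and stay the same at both levels. This step's reaction energy is -48.1 kcal/mol at B3LYP-D3(BJ)/def2-SVP and -44.0 kcal/mol at B3LYP-D3(BJ)/def2-TZVP: a shift of +4.1 kcal/mol. Over 792 counted steps of this class, the shift has a median of +3.6 kcal/mol, eight of ten from +2.7 kcal/mol to +4.7 kcal/mol; this step, one of those counted, lies inside that span. For a further step of this class, the class's rule gives that step's reaction energy at B3LYP-D3(BJ)/def2-TZVP as the one at B3LYP-D3(BJ)/def2-SVP plus 3.6 kcal/mol, with a margin of 1.1 kcal/mol (how far that span reaches from its median); the margin tells how well the one level can stand in for the other in this class, not how accurate either is. Worked on this step, -48.1 kcal/mol plus 3.6 kcal/mol makes -44.5 kcal/mol; the calculation at B3LYP-D3(BJ)/def2-TZVP has -44.0 kcal/mol; the difference, 0.5 kcal/mol, is inside the margin. B3LYP-D3(BJ)/def2-TZVP puts this step's reaction energy too high: on the same geometries ωB97M-V/def2-TZVP gives -58.4 kcal/mol.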